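`COCc1cccc([C:4]#[N+:2][S-:5])c1.[CH:1]#[CH:3]`

The bonds to make are C4-C1 and S5-C3, and the drawing shows both: `COCc1cccc([C:4]#[N+:2][S-:5])c1.[CH:1]#[CH:3]>>COCc1cccc(-[c:4]2[n:2][s:5][cH:3][cH:1]2)c1`. On the left, C4 carries the benzene ring, and the methoxymethyl group sits meta to it on that ring, with no part in the bond changes as drawn. C4, N2 and S5 form a three-atom chain, with the plus charge on N2 and the minus charge on S5. The two ends of that chain, C4 and S5, are the atoms that take up the new bonds. C1 and C3 are the two carbons of acetylene, and each carries one hydrogen. On the right, walk round the ring from C4 to N2, on to S5, then C3, then C1, and back to C4. The product carries a five-membered ring of three carbons, one nitrogen and one sulfur.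

The step drawn here, read from left to right, is a 1,3-dipolar cycloaddition of a nitrile sulfide to an alkyne.

Three things stay open from the drawing alone: the height of the barrier, the place of the transition state on the path, and the state of the two new bonds at that place. Two conventions apply to all that comes next: barriers are counted from the complex of the two partners; unless something else is named they are given in electronic energy, in the gas phase, at B3LYP-D3(BJ)/def2-SVP; bond orders are Wiberg bond orders in the IAO basis. Along the path the bonds change in one stage.

How high is the barrier? The climb comes out as a barrier in electronic energy above the complex of the two partners at B3LYP-D3(BJ)/def2-SVP in the gas phase that comes to 14.3 kcal/mol, next to a barrier in electronic energy above the complex of the two partners at ωB97M-V/def2-TZVP//B3LYP-D3(BJ)/def2-SVP in the gas phase that comes to 16.1 kcal/mol.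

Where on the path does the transition state lie? In the calculation, the transition state comes at 23% of the stretch of the path in which the bonds change. Judged by how far the bond changes have come, the transition state is early.

What do C4-C1 and S5-C3 look like at that place? On the computed path, 23% into the stretch of the path in which the bonds change, the electronic energy at B3LYP-D3(BJ)/def2-SVP in the gas phase stands at 14.3 kcal/mol above the complex of the two partners; C4-C1 is 2.28 Å long (bond order 0.24), S5-C3 is 2.77 Å long (0.22).

Then come back to C4-C1 and S5-C3, the two bonds that close the ring. Along the computed path, 96% into that stretch the energy stands at -64.9 kcal/mol; C4-C1 is 1.47 Å long (bond order 1.17), S5-C3 is 1.92 Å long (1.10).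

The point at 96% of that stretch is not the path's end: its energy stands 9.7 kcal/mol above the minimum at the product end of the path. The step as a whole carries a -74.6 kcal/mol reaction energy in electronic energy between the minima at the two ends of the path at B3LYP-D3(BJ)/def2-SVP in the gas phase. B3LYP-D3(BJ)/def2-SVP puts this step's reaction energy too high: on the same geometries ωB97M-V/def2-TZVP gives -82.6 kcal/mol.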